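`CC[C:2]#[N+:1][O-:3].CS[CH:9]=[CH2:4]>>CC[C:2]1=[N:1][O:3][CH2:4][C@@H:9]1SC`

`C=C[C:2]#[N+:1][O-:3].CS[CH:9]=[CH2:4]>>C=C[C:2]1=[N:1][O:3][CH2:4][C@H:9]1SC`

The two reactions shown share their class: either one, taken from left to right as drawn, is a 1,3-dipolar cycloaddition of a nitrile oxide to an alkene.

One group separates the two structures: the ethyl member carries an ethyl group on C2 where the vinyl member carries a vinyl group. On the left-hand side of each reaction stand two separate molecules: a nitrile oxide with the chain C2, N1, O3, formal plus on N1 and formal minus on O3, and an alkene whose C9 bears a methylthio group and whose C4 is a methylene end. On the right-hand side stands one molecule, a five-membered ring of C2, N1, O3, C4 and C9, and the formal charges are gone. In both members, two bonds are new on the right: C2-C9 forms and O3-C4 forms. C2-N1, a triple bond on the left, is a double bond on the right. C9-C4 drops to a single bond. The changed group sits directly on C2, an atom whose bonds change, on each side of both reactions.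

Which member has the lower, that is the more negative, reaction energy is said only for differences above 1.0 kcal/mol; one definition serves both members: right-hand side less left-hand side, taken between the separate, relaxed molecules of the two sides; reactants and products keep the structures optimised at B3LYP-D3(BJ)/def2-SVP, at whichever level their energy is computed; only the level changes; the reaction energies stay electronic and in the gas phase.

The ethyl member has a reaction energy of -42.1 kcal/mol at B3LYP-D3(BJ)/def2-SVP, the vinyl member one of -42.8 kcal/mol: too close to call, the difference being 0.7 kcal/mol.

Taken at ωB97M-V/def2-TZVP, the reaction energy is -47.4 kcal/mol in the ethyl member's case and -48.5 kcal/mol in the vinyl member's: the vinyl member is lower in reaction energy by 1.1 kcal/mol.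

Subtracting the ethyl member's reaction energy from the vinyl member's gives the energy of a formal exchange: the vinyl member's reaction forwards, the ethyl member's backwards.

Between B3LYP-D3(BJ)/def2-SVP and ωB97M-V/def2-TZVP the shifts in reaction energy are -5.3 kcal/mol for the ethyl member, -5.7 kcal/mol for the vinyl member: the difference goes from -0.7 kcal/mol to -1.1 kcal/mol, a change of 0.4 kcal/mol.

For this class the count runs over 865 pairs, which draw on 961 reactions: a pair's difference changes by a median of 0.5 kcal/mol, against 7.1 kcal/mol for a reaction energy alone, both as sizes; in eight pairs out of ten the change is 1.1 kcal/mol or less; a lower member is named at B3LYP-D3(BJ)/def2-SVP in 624 pairs; at ωB97M-V/def2-TZVP that member stays lower in 542, gives way in none, and the call is too close in 82; this pair is one of the pairs counted for the class.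

If a further pair from the class is to be judged, the difference at ωB97M-V/def2-TZVP can be put equal to the one at B3LYP-D3(BJ)/def2-SVP, a rule that is off by 1.1 kcal/mol or less eight times out of ten; the lower member stays the lower in 542 of 624 pairs that can be ranked; for a single reaction energy the median shift is 7.1 kcal/mol: at least twice a difference's 0.5 kcal/mol; the 1.1 kcal/mol reflects how the differences scatter, not how accurate either level is.

Carried over unchanged, this pair's difference would be off by 0.4 kcal/mol, within the 1.1 kcal/mol allowed; at B3LYP-D3(BJ)/def2-SVP no lower member can be named, while at ωB97M-V/def2-TZVP the vinyl member lies lower.

How often such an estimate holds was counted on some computed cases of the class; for further cases it may hold less often.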